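What the forecaster could see was the drawing, the bonds that change, the level and the medium. What it could not see was any number from the calculation. The step as drawn runs `C[C:5]#[N+:9][N-:1]c1ccccc1.Br[C:6]#[CH:2]>>C[c:5]1[n:9][n:1](-c2ccccc2)[cH:2][c:6]1Br`. The step drawn here, read from left to right, is a 1,3-dipolar cycloaddition of a nitrile imine to an alkyne. Partner A is `C[C:5]#[N+:9][N-:1]c1ccccc1`, which bears N1, C5 and N9, and partner B is `[CH:2]#[C:6]Br`, which bears C2 and C6.

Start with the drawing. In partner A, C5 carries the methyl group and has a triple bond to N9. N9 is joined to N1, and N1 carries the phenyl ring. N9 bears the positive formal charge and N1 bears the negative one. Partner B has bromine on C6 and hydrogen on C2, with a triple bond between those two carbons. The bonds C5-C6 and N1-C2 must form. The product `Cc1nn(-c2ccccc2)cc1Br` holds a five-membered ring.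

The forecaster reasoned that C5 would be the more nucleophilic end of the dipole. It thought that conjugation with the phenyl ring would make N1 less eager to bond. It judged that the bromine would polarize the alkyne and make C6 the better acceptor. The forecaster concluded that C5-C6 should be clearly shorter than N1-C2 at the transition state. The forecaster expected a small energy gap between the partners. The bromine should also lower the accepting orbital of the alkyne. On both counts the barrier should be low. The forecaster reasoned that a strongly exothermic ring closure from a high-energy dipole should give an early transition state. Both forming bonds should still be long at that point.

The first question for the calculation is the length of each forming bond. The optimised structure has C5-C6 at 2.36 Å at the transition state. The forecast of 2.22 Å for C5-C6 is 0.14 Å shorter than the calculated value and counts as a hit. For the other new bond, the calculation has N1-C2 at 2.48 Å. The forecast of 2.48 Å for N1-C2 is exactly the calculated value and counts as a hit. The finished ring has C5-C6 at 1.43 Å at the product end of the path and N1-C2 at 1.37 Å.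

How far have the bonds come at the saddle point? Bond orders are Wiberg bond orders in the IAO basis and charges are IAO charges, at B3LYP-D3(BJ)/def2-SVP. The two new bonds appear as C5-C6 with a bond order of 0.20 at the transition state and N1-C2 with a bond order of 0.17. The dipole and the alkyne still carry C5-N9 with a bond order of 2.15 and C6-C2 with a bond order of 2.64. The two forming bonds have made 15% of their change in bond order on average. The blind forecast that the transition state would be early holds: the saddle point is early. The path runs in one stage.

Next come the orbitals of the two partners. The gap from the HOMO of partner A to the LUMO of partner B at B3LYP-D3(BJ)/def2-SVP, 5.4 eV, is smaller than the gap from the HOMO of partner B to the LUMO of partner A at B3LYP-D3(BJ)/def2-SVP, 6.5 eV. Between the partners, partner A has given up 0.09 e of charge at the transition state, and partner B has taken up 0.09 e of charge at the transition state.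

That leaves the energy of the step. Unless something else is named, an energy here is an electronic energy with zero-point energy at ωB97M-V/def2-TZVP on geometries from B3LYP-D3(BJ)/def2-SVP in the gas phase and a barrier is counted from the separated molecules. The whole step comes with a reaction energy of -109.6 kcal/mol at ωB97M-V/def2-TZVP//B3LYP-D3(BJ)/def2-SVP in the gas phase, in electronic energy with zero-point energy, between the separate, relaxed molecules of the two sides. On the way up to the saddle point, the 8.1 kcal/mol of electronic energy to distort partner A, the 6.7 kcal/mol of electronic energy to distort partner B and the electronic interaction energy of -11.5 kcal/mol between them add up to the barrier of 3.3 kcal/mol in electronic energy above the separated molecules at B3LYP-D3(BJ)/def2-SVP in the gas phase. Level after level on the same structures (the saddle point and the minima on both sides, from B3LYP-D3(BJ)/def2-SVP), the barrier in electronic energy with zero-point energy above the separated molecules in the gas phase reads 3.7 kcal/mol at B3LYP-D3(BJ)/def2-SVP, 8.8 kcal/mol at B3LYP/6-31G(d), 5.6 kcal/mol at M06-2X/6-31G(d), 8.9 kcal/mol at ωB97X-D/def2-TZVP and 6.8 kcal/mol at ωB97M-V/def2-TZVP. The blind forecast of 11.0 kcal/mol for the barrier in electronic energy with zero-point energy above the separated molecules at ωB97M-V/def2-TZVP//B3LYP-D3(BJ)/def2-SVP in the gas phase lies 4.2 kcal/mol over the calculated value.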